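`[H]/N=[CH:6]/[CH:1]=[CH:5]/N`

C5-H6 has to be made and C6-H6 has to be broken in the reaction `[H]/N=[CH:6]/[CH:1]=[CH:5]/N>>N=[C:6]=[CH:1][CH2:5]N`. The bonds that change in this step: a carbon-hydrogen bond forms, a carbon-hydrogen bond breaks, a carbon-carbon single bond becomes a double bond and a carbon-carbon double bond becomes a single bond; the members of its class, steps that start from one molecule, drawn from a public data set and recomputed here, share this pattern. Membership goes by the changing bonds and by which of them share an atom, not by what else the molecule bears; the largest member has 8 non-hydrogen atoms. The reactant is an open chain of three carbon atoms, C6, C1 and C5, with a nitrogen atom at each end. C6 is the carbon of an imine: it is doubly bonded to a nitrogen that carries one hydrogen, and it bears H6 as well as its bond to C1. C1 is the central carbon of the chain; it bears one hydrogen and is doubly bonded to C5. C5 bears one hydrogen and an amino group. The amino group on that double bond makes this end of the molecule an enamine. H6 is the atom that changes its place: it leaves C6 for C5, and C1, bonded to both of these carbons, lies between them. C6-C1 rises to a double bond and C5-C1 drops to a single bond. At the saddle point the reacting atoms C5, C1, C6 and H6 form a ring of four atoms. The product is a ketenimine, `N=[C:6]=[CH:1][CH2:5]N`: C6 now carries only its two double bonds, to nitrogen and to C1, C1 carries one hydrogen, and C5 is a methylene carbon that bears the former H6, its earlier hydrogen and the amino group. Geometries from B3LYP-D3(BJ)/def2-SVP; on them electronic energies in the gas phase, barriers from the minimum at the reactant end of the path. Between B3LYP-D3(BJ)/def2-SVP and ωB97M-V/def2-TZVP this step's barrier moves by +3.0 kcal/mol: from 68.5 kcal/mol to 71.5 kcal/mol. Of its class 194 steps are computed alike: for them that move has a median of +2.6 kcal/mol, and eight of ten lie between +1.6 kcal/mol and +4.5 kcal/mol: this step lies inside that span. The barrier at ωB97M-V/def2-TZVP of a next step computed alike is estimated by its barrier at B3LYP-D3(BJ)/def2-SVP with the class's median added, give or take 1.9 kcal/mol: in the class itself that held for eight of ten or more of the steps. For this step the sum of 68.5 kcal/mol and the median is 71.1 kcal/mol; the barrier at ωB97M-V/def2-TZVP is 71.5 kcal/mol, 0.4 kcal/mol away, within the allowance; without the median the distance is 3.0 kcal/mol. This step is one of the 194 steps counted.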